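`[N-:4]=[N+:5]=[O:3].C/[CH:2]=[CH:6]/CC#N>>C[C@@H:2]1[O:3][N:5]=[N:4][C@H:6]1CC#N`

`[N-:4]=[N+:5]=[O:3].CCC/[CH:6]=[CH:2]/C>>CCC[C@@H:6]1[N:4]=[N:5][O:3][C@H:2]1C`

The two reactions drawn here belong to one class: read from left to right, each is a 1,3-dipolar cycloaddition of nitrous oxide to an alkene.

Both reactions start from the same molecule, nitrous oxide, a chain of N4, N5 and O3 with the formal positive charge on N5 and the formal negative charge on N4. Its partner in each is an alkene with the double bond C2-C6, and C2 carries a methyl group in the cyanomethyl member and in the propyl member alike. In each, O3-C2 and N4-C6 form as new bonds, while O3-N5 and C2-C6 each drop to a single bond; no bond breaks outright. The one group that is changed stands on C6, an atom that forms a new bond: a methylene carrying a cyano group in the cyanomethyl member, an unbranched chain of three carbons in the propyl member. Each product is a five-membered ring running O3, N5, N4, C6, C2, with a double bond between N4 and N5, the methyl group on C2 and the changed group on C6.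

Each structure is the one optimised at B3LYP-D3(BJ)/def2-SVP, whatever the level of its energy; the kind of energy and the medium stay the same throughout: electronic energy, in the gas phase; two barriers that lie 1.0 kcal/mol or less apart count as too close to call; the two barriers have the same kind of zero: the separated molecules.

The barriers at B3LYP-D3(BJ)/def2-SVP are 23.8 kcal/mol for the cyanomethyl member and 22.7 kcal/mol for the propyl member: the two lie 1.1 kcal/mol apart, and the propyl member has the lower barrier.

At ωB97M-V/def2-TZVP, the cyanomethyl member has a barrier of 29.3 kcal/mol and the propyl member one of 28.2 kcal/mol; between the two lies a gap of 1.1 kcal/mol, the propyl member being the lower.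

With the change of level the cyanomethyl member's barrier moves by +5.5 kcal/mol and the propyl member's by +5.5 kcal/mol; the gap, the propyl member's barrier less the cyanomethyl member's, stays at -1.1 kcal/mol: unchanged to the tenth.

Over 214 counted pairs, made of 201 reactions of this class, a gap moves by 0.4 kcal/mol in the median where a barrier moves by 5.4 kcal/mol (sizes alone), and by 0.9 kcal/mol or less in eight pairs of ten; among the 120 pairs with a called gap at B3LYP-D3(BJ)/def2-SVP the order is the same at ωB97M-V/def2-TZVP for 100, the other way round for none and too close to call for 20; the count takes in this pair too.

Turning to a further pair of the class, take the gap at B3LYP-D3(BJ)/def2-SVP as the estimate of the gap at ωB97M-V/def2-TZVP, usually to within 0.9 kcal/mol; against a gap's 0.4 kcal/mol, a barrier's own median move is 5.4 kcal/mol: twice as much or more; none of these numbers says how accurate either level is.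

This pair's own move of the gap, 0.0 kcal/mol, lies within the 0.9 kcal/mol that covers eight cases of ten; and the order stands: the lower barrier is the propyl member's at B3LYP-D3(BJ)/def2-SVP and at ωB97M-V/def2-TZVP.

How often such an estimate holds was counted on some computed cases of the class; for further cases it may hold less often.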